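`C[CH2:2][C@@H:7](C#N)[O:9][CH:5]=[O:3]`

Let me read the drawing. C7 carries a cyano group and the ester oxygen O9. C2 sits next to C7, and it carries a methyl group and H2. O9 is joined to C5, and C5 carries the carbonyl oxygen O3. Here is the step: `C[CH2:2][C@@H:7](C#N)[O:9][CH:5]=[O:3]>>C/[CH:2]=[CH:7]/C#N.[O:9]=[CH:5][OH:3]`. The step drawn here, read from left to right, is an ester pyrolysis (syn elimination of an acid from a carboxylic or carbonic ester).

I commit to the bond changes. H2-O3 forms. H2-C2 breaks. C7-O9 breaks. C2-C7 and C5-O9 rise to double bonds, and C5-O3 drops to a single bond. O9 stays on C5, and H2 ends on O3. At the transition state the reacting atoms H2, C2, C7, O9, C5 and O3 form a ring of six atoms.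

Now the expectations from the structures alone. The forecaster reasoned that no intermediate would form on this route. It expected one smooth passage through one transition state. The forecaster thought that the carbonyl oxygen would be a good base. It reasoned that the cyano group on C7 would stiffen the carbon-oxygen bond. It expected H2-C2 to change before C7-O9. It expected a central transition state. The forecaster assumed a barrier like that of an unactivated secondary ester, and it expected the cyano conjugation and the secondary hydrogen to reduce that barrier.

I turn to the calculation. What follows is electronic energy at B3LYP-D3(BJ)/def2-SVP in the gas phase, with each barrier counted from the minimum at the reactant end of the path, wherever nothing else is named. The bond orders are of Wiberg's kind, in the IAO basis.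

I fix my eyes on H2-O3, H2-C2 and C7-O9. Once 2% of the stretch of the path in which the bonds change lies behind, the electronic energy at B3LYP-D3(BJ)/def2-SVP in the gas phase has come to 16.4 kcal/mol above the minimum at the reactant end of the path; H2-O3 measures 1.87 Å (bond order 0.03), H2-C2 measures 1.09 Å (0.89), C7-O9 measures 1.59 Å (0.84).

Where does the transition state lie? The transition state comes at 61% of the stretch of the path in which the bonds change. On the bond orders at that saddle point, the blind forecast that the transition state would be central holds: at the transition state the three forming and breaking bonds stand, on average, at 51% of their change in bond order; under 40% counts as early and over 60% as late, so it is central; the per cent of the stretch measures something else, the place on the way.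

How high is this saddle point? One answer is a barrier of 52.4 kcal/mol above the minimum at the reactant end of the path, in electronic energy at ωB97M-V/def2-TZVP//B3LYP-D3(BJ)/def2-SVP in the gas phase. The path's own figure is a barrier of 46.3 kcal/mol above the minimum at the reactant end of the path, in electronic energy at B3LYP-D3(BJ)/def2-SVP in the gas phase. The blind forecast of 43.0 kcal/mol for the barrier in electronic energy above the minimum at the reactant end of the path at B3LYP-D3(BJ)/def2-SVP in the gas phase proved 3.3 kcal/mol too low.

Do H2-C2 and C7-O9 change together or one after the other? The blind forecast that H2-C2 would change before C7-O9 along the path stays open: the calculation does not settle it. I write down each bond's midpoint. H2-C2 has made half of its change by 61% of the stretch of the path in which the bonds change. C7-O9 has made half of its change by 56% of that stretch. H2-O3 has made half of its change by 63% of that stretch.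

The blind forecast that the path would run in one stage holds: the path runs in one stage.

I look at H2, C2 and O9 once more. Once 76% of the stretch of the path in which the bonds change lies behind, the electronic energy at B3LYP-D3(BJ)/def2-SVP in the gas phase has come to 35.7 kcal/mol above the minimum at the reactant end of the path; H2-O3 measures 1.02 Å (bond order 0.68), H2-C2 measures 1.63 Å (0.14), C7-O9 measures 2.06 Å (0.14). At 76% of that stretch the path is not yet at its end: the energy there lies 32.2 kcal/mol above the minimum at the product end of the path. The whole step comes to a 3.5 kcal/mol reaction energy between the minima at the two ends of the path, in electronic energy at B3LYP-D3(BJ)/def2-SVP in the gas phase.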